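Question: for the reaction `C[C:7](C(N)=O)=[O:9].C[CH2:1][CH2:6][NH2:2]>>[NH:2]=[CH2:6].C[C:7](C(N)=O)([OH:9])[CH2:1]C`, how high is the barrier, how far apart are the atoms of the forming bonds at the saddle point, and where does the transition state stand between the two sides?

The forecaster could see the drawn structures, the list of bonds that change, and the setting of the calculation; it could see no computed length, bond order or energy. The structures themselves say this. The reactants are the keto amide `C[C:7](=[O:9])C(N)=O` and the amine `C[CH2:1][CH2:6][NH2:2]`. The products are `[CH2:6]=[NH:2]` and `C[CH2:1][C:7](C)([OH:9])C(N)=O`. Between the two drawings C1-C7 forms and H2-O9 forms, while C6-C1 breaks and N2-H2 breaks. C6-N2 rises to a double bond, and C7-O9 drops to a single bond. The six reacting atoms C1, C6, N2, H2, O9 and C7 make up a ring at the transition state. C1, which carries a methyl group, is bonded to C6 in the reactant and to C7 in the product, and H2 is bonded to N2 in the reactant and to O9 in the product.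

From these structures the forecaster reasoned toward the barrier on two grounds. The forecaster argued that C6-C1 is an ordinary single bond between two carbon atoms with no unsaturation beside it to stabilise the departing group. It reasoned that the ethyl unit would therefore be handed over in a poorly stabilised state, and that this should be costly. The forecaster thought that the amide group next to C7 would make this carbon more electrophilic, and that this should take something off the barrier. It also expected the lone pair on N2 to help push C6-C1 apart. On the geometry, the forecaster expected C1-C7 to be long at the saddle point, since it thought that bond formation between carbon atoms would be slow to develop in a transfer of this kind. The forecaster pictured H2 about equally shared between N2 and O9, and it guessed the H2-O9 distance accordingly. The forecaster judged that bond breaking and bond making would both be about equally advanced and that the energy change overall would be small, so it expected a central transition state.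

The saddle point and the energies are the RGD1 data set's: electronic energies at B3LYP-D3/TZVP in the gas phase, each side as the set optimised it, each molecule on its own. The set assigned the saddle point to this reaction with a trained classifier and reports no path followed from it at a DFT level. Bond orders (Wiberg, IAO basis) and IAO charges are ours, at B3LYP-D3(BJ)/def2-SVP on the set's geometries.

The geometry comes before the energies. For the new bond between the two carbon atoms, the optimised saddle point has C1-C7 measuring 2.20 Å at the transition state. On this distance, the forecast of 2.20 Å for C1-C7 came out exactly right, which counts as a hit. The bond that is given up on the other side of C1 appears with C6-C1 measuring 2.45 Å. The hydrogen atom is the next thing to locate, and the saddle point shows N2-H2 measuring 1.08 Å and H2-O9 measuring 1.52 Å. The forecast of 1.30 Å for H2-O9 came out 0.22 Å too short.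

The bond orders say how far each change has come in this one picture. For the two bonds at C1: C6-C1 stands at 74% of its change in bond order, and C1-C7 stands at 48% of its change in bond order. For the two bonds at H2: N2-H2 stands at 26% of its change in bond order, and H2-O9 stands at 23% of its change in bond order. The guess that breaking and making would be about equally advanced holds at H2 but not at C1, where breaking is ahead. The two bonds that only change their order appear with a bond order of 1.61 for C6-N2 and a bond order of 1.38 for C7-O9. Over the whole set, the four forming and breaking bonds have made 43% of their change in bond order on average. As to where the saddle point stands between the two sides, the blind forecast that the transition state would be central holds: the transition state is central.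

The energies remain. Between the two sides the calculation finds a reaction energy of 10.5 kcal/mol. For the back reaction it has a reverse barrier of 57.9 kcal/mol above the separate products. In the forward direction the answer to the question is a barrier of 68.4 kcal/mol above the separate reactants. Regarding this height, the blind forecast of 52.0 kcal/mol for the barrier came out 16.4 kcal/mol too low.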